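Two pairs of starting materials to read: `[H]/[N:4]=[C:3](\C)N` with `C[CH2:8][CH:1]=O`, then `[H]/N=[CH:2]\C` with `N=[C:10]=[C:13]=[CH2:7]`. The first pair belongs to the first reaction. One molecule is acetamidine: a central carbon, C3, carries a methyl group, an amino group and a double bond to N4, and N4 bears one hydrogen. The other molecule is propanal. Its aldehyde carbon C1 has a double bond to oxygen and one hydrogen, and C8 is the methylene next to it, with the terminal methyl group beyond. The second pair belongs to the second reaction. One molecule is the imine of acetaldehyde: C2 carries a methyl group, the hydrogen H2 and a double bond to a nitrogen that bears one hydrogen. The other molecule is a straight chain of three carbons and one nitrogen joined by three double bonds in a row. C7 is the methylene end, C13 is the middle carbon of the chain, and C10 is the carbon that holds the nitrogen, which again bears one hydrogen. All four molecules are neutral, and none has a ring.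

The first reaction ends in `C[C@:3](N)([NH:4][CH:1]=O)[CH2:8]C`, one open-chain molecule. Read it atom by atom. The ethyl group of propanal, C8 with its methyl, has left C1 and sits on C3. N4 now carries C1, and C1 with its oxygen and its hydrogen has become a formyl group on nitrogen. C3 holds four different groups: methyl, amino, ethyl and the formylated nitrogen, and the drawing gives it one definite handedness. Bond by bond, C8-C3 forms, C1-N4 forms, C8-C1 breaks, and C3-N4 drops to a single bond. That makes two bonds made and one broken, plus the double bond of the amidine turned into a single one. The carbon-oxygen double bond stays, the amino group on C3 stays, and every hydrogen stays on the atom it started on. At the transition state the reacting atoms C3, N4, C1 and C8 form a ring of four atoms. What is new at the end is a carbon with four neighbours where the amidine carbon had three, and a formamide unit where an aldehyde stood.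

The second reaction ends in `[H]/N=[C:10]1/[CH:13](/[C:2](C)=N/[H])[CH2:7]1`, one molecule with a ring of three carbons. C7, C10 and C13 are the ring atoms. C10 still holds its nitrogen by a double bond, which gives the ring an imine of its own. C13 now carries the former H2 and the C2 unit, and C2 has kept its methyl group and its imine but has given up H2. Bond by bond, C7-C10 forms and closes the ring, H2-C13 forms, C2-C13 forms, C2-H2 breaks, C7-C13 drops to a single bond, and C10-C13 drops to a single bond. Three bonds form and one breaks, and two double bonds of the chain end up single. The methylene C7 keeps both its hydrogens, and both nitrogens keep theirs. What is new at the end is the ring, a carbon C13 that bears a hydrogen, and a link between two carbons that came from different molecules.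

Where are the two alike? Each starts from two neutral molecules and finishes as one. Each has a carbon-nitrogen double bond whose carbon carries a methyl group, and in each that very carbon picks up a new carbon neighbour. Nothing is lost from either pair: every atom on the left is found on the right. Where do they part? The first reaction has an oxygen, a second nitrogen on the reacting carbon, and a carbon-carbon bond that breaks. The second reaction has no oxygen, ends in a ring, and breaks one bond alone, the one from carbon to hydrogen. Heavy atoms number eight in the first reaction and seven in the second. Counting bonds to hydrogen off the drawings, acetamidine has six and propanal six; the imine has five and the chain three. In the first reaction each of these bonds joins the same two atoms at the end. In the second reaction one of them changes hands: C2-H2 breaks and H2-C13 forms.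

Read side by side, in the second reaction a hydrogen is among the atoms whose bonds form or break, in the first reaction none is; both start from two molecules and end as one; the two are paired because their electronic barriers lie within 5.0 kcal/mol, their heavy atoms within three, they share no molecule and are not of one class. Each drawing is one computed step. The level is ωB97M-V/def2-TZVP on geometries from B3LYP-D3(BJ)/def2-SVP in the gas phase throughout; each barrier is counted from the separated molecules. Zero-point and thermal terms come from a frequency calculation at B3LYP-D3(BJ)/def2-SVP, at 298.15 K. The ethyl group goes over to the amidine carbon in one drawing, and a ring of three carbons is built around a hydrogen shift in the other. From electronic energy to free energy, the first reaction's barrier in kcal/mol reads 59.9 (electronic energy), 61.0 (zero-point energy added), 59.9 (enthalpy), 74.4 (free energy, harmonic, 1 atm), 72.5 (free energy, low modes after Grimme, 1 M). From electronic energy to free energy, the second reaction's barrier in kcal/mol reads 61.8 (electronic energy), 60.2 (zero-point energy added), 59.3 (enthalpy), 72.2 (free energy, harmonic, 1 atm), 70.3 (free energy, low modes after Grimme, 1 M). Each drawing has two molecules on its left and one on its right. From 1 atm to 1 M both free-energy barriers fall by 1.9 kcal/mol at 298.15 K (RT ln 24.46): in each reaction two molecules become one saddle point. Apart from the standard state, the last step moves the first reaction's barrier by about 0.0 and the second's by about +0.1 kcal/mol: the low modes' treatment after Grimme.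

In electronic energy the second reaction's barrier is the higher by 1.9 kcal/mol; in free energy (low modes after Grimme, 1 M) the first reaction's is, by 2.2 kcal/mol: the order has turned round. Step by step, the first reaction's barrier less the second's changes by +2.7 with zero-point energy, by -0.2 on the way to enthalpy, by +1.6 on the way to free energy and by 0.0 kcal/mol in the last step: together +4.1 kcal/mol, from -1.9 kcal/mol in electronic energy to +2.2 kcal/mol in free energy (low modes after Grimme, 1 M); a plus raises the first reaction's barrier against the second's. No other step moves the gap as far as zero-point energy does; that step leads in 57 of every 100 pairs of this kind (a hydrogen at the changing bonds in one reaction alone; both from two molecules to one) drawn as this one is, computed alike, in which one step leads at all. Zero-point energy shifts the second reaction's barrier by -1.6 and the first reaction's by +1.1 kcal/mol; 2.7 kcal/mol lies between the two steps, and the lower one is the second reaction's. In the imine of the second reaction, C2-H2 is the bond that breaks, and it sits on the carbon that carries the methyl group and the double bond to nitrogen. Above 2,500 cm-1 the first reaction has twelve modes in the two separate molecules and twelve at the saddle point, the second eight and seven; in both the first count equals the number of bonds to hydrogen atoms; the second reaction has one such mode fewer at its saddle point and one bond to hydrogen that breaks, C2-H2; the first reaction has none fewer and none that breaks. Counted beside everything else in each reaction, the first reaction's zero-point step has -0.1 from the modes above 2,500 cm-1 and +1.2 kcal/mol from all other modes together, the second's -3.8 and +2.2 kcal/mol: the part of the modes above 2,500 cm-1 is the lower in the second reaction, by 3.7 kcal/mol. For our pair, with H2 going from C2 to C13, the zero-point step is the lower where a hydrogen is among the atoms whose bonds form or break, as in 67 of 100 pairs of this kind; here every pair of the kind is counted, whichever step leads, and only the two zero-point steps are compared. Stretches of bonds to hydrogen make up the modes above 2,500 cm-1; the second reaction's saddle point has one such stretch fewer than the two separate molecules, that of the bond to hydrogen that breaks, and that stretch's zero-point energy comes off the barrier; of the 3.7 kcal/mol that the modes above 2,500 cm-1 put between the two zero-point steps, all other modes together take back 1.0 kcal/mol.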